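To get from the left side to the right side of `CN(C)/[CH:7]=[CH:2]/[CH:5]=[CH2:9].FC[CH:4]=[O:8]>>CN(C)[C@@H:7]1[CH:2]=[CH:5][CH2:9][O:8][C@H:4]1CF`, I have to make two bonds, C7-C4 and C9-O8. Nothing has to break outright. C4-O8 drops to a single bond. C7-C2 drops to a single bond, C5-C9 drops to a single bond, and C2-C5 rises to a double bond. The product carries a ring of six atoms, running C7, C2, C5, C9, O8 and C4, with the dimethylamino group on C7 and the fluoromethyl group on C4. As drawn, from left to right, this step is a hetero-Diels-Alder reaction of a diene with a heterodienophile.

At the saddle point the reacting atoms form a ring of six atoms, and the shape is exo. That saddle point and the minima on both sides were optimised at B3LYP-D3(BJ)/def2-SVP, and every other level here is a single point on those geometries. As someone who plans reactions, I have three questions. How high is the saddle point above the two molecules? How much energy comes back once the ring is closed? How far do both numbers differ from level to level?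

The level is B3LYP-D3(BJ)/def2-SVP in the gas phase, the energies are given in electronic energy and a barrier is counted from the separated molecules, unless something else is named. The calculation starts from a barrier of 23.9 kcal/mol above the separated molecules, in electronic energy at B3LYP-D3(BJ)/def2-SVP in the gas phase. For the whole step it has a reaction energy that comes to -19.0 kcal/mol between the separate, relaxed molecules of the two sides, in electronic energy at B3LYP-D3(BJ)/def2-SVP in the gas phase.

Now I keep the functional of the geometries and change only the basis set. This single point brings a barrier of 29.6 kcal/mol above the separated molecules, in electronic energy at B3LYP-D3(BJ)/def2-TZVP//B3LYP-D3(BJ)/def2-SVP in the gas phase. Beside it stands a reaction energy that comes to -12.1 kcal/mol between the separate, relaxed molecules of the two sides, in electronic energy at B3LYP-D3(BJ)/def2-TZVP//B3LYP-D3(BJ)/def2-SVP in the gas phase. Going from B3LYP-D3(BJ)/def2-SVP to B3LYP-D3(BJ)/def2-TZVP//B3LYP-D3(BJ)/def2-SVP, in electronic energy in the gas phase, raises the barrier, counted from the separated molecules, by 5.7 kcal/mol.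

The next single point keeps that basis set and takes a different functional. Here the saddle point lies at a barrier of 26.8 kcal/mol above the separated molecules, in electronic energy at PBE0-D3(BJ)/def2-TZVP//B3LYP-D3(BJ)/def2-SVP in the gas phase. The step as a whole comes with a reaction energy that comes to -21.7 kcal/mol between the separate, relaxed molecules of the two sides, in electronic energy at PBE0-D3(BJ)/def2-TZVP//B3LYP-D3(BJ)/def2-SVP in the gas phase. Going from B3LYP-D3(BJ)/def2-SVP to PBE0-D3(BJ)/def2-TZVP//B3LYP-D3(BJ)/def2-SVP, in electronic energy in the gas phase, raises the barrier, counted from the separated molecules, by 2.9 kcal/mol.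

A third functional was tried on both basis sets, and I take the basis set of the geometries to begin with. That single point returns a barrier of 27.9 kcal/mol above the separated molecules, in electronic energy at ωB97X-D/def2-SVP//B3LYP-D3(BJ)/def2-SVP in the gas phase. With it goes a reaction energy that comes to -25.1 kcal/mol between the separate, relaxed molecules of the two sides, in electronic energy at ωB97X-D/def2-SVP//B3LYP-D3(BJ)/def2-SVP in the gas phase. Going from B3LYP-D3(BJ)/def2-SVP to ωB97X-D/def2-SVP//B3LYP-D3(BJ)/def2-SVP, in electronic energy in the gas phase, raises the barrier, counted from the separated molecules, by 4.0 kcal/mol.

The other basis set, under this third functional, brings a barrier of 33.0 kcal/mol above the separated molecules, in electronic energy at ωB97X-D/def2-TZVP//B3LYP-D3(BJ)/def2-SVP in the gas phase. The closed ring then stands at a reaction energy that comes to -18.9 kcal/mol between the separate, relaxed molecules of the two sides, in electronic energy at ωB97X-D/def2-TZVP//B3LYP-D3(BJ)/def2-SVP in the gas phase. Going from B3LYP-D3(BJ)/def2-SVP to ωB97X-D/def2-TZVP//B3LYP-D3(BJ)/def2-SVP, in electronic energy in the gas phase, raises the barrier, counted from the separated molecules, by 9.1 kcal/mol.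

The last single point brings in a fourth functional and a third basis set. There the calculation has a barrier of 24.9 kcal/mol above the separated molecules, in electronic energy at M06-2X/6-31G(d)//B3LYP-D3(BJ)/def2-SVP in the gas phase. For the whole step this level has a reaction energy that comes to -27.5 kcal/mol between the separate, relaxed molecules of the two sides, in electronic energy at M06-2X/6-31G(d)//B3LYP-D3(BJ)/def2-SVP in the gas phase.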